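`FC(F)(F)c1cccc(-c2cc[c:5]([N+:1]#[C-:3])cc2)c1`

On the ring carbon C5 sits a nitrogen, N1, with a formal positive charge, and N1 carries a terminal carbon, C3, with a formal negative charge: `FC(F)(F)c1cccc(-c2cc[c:5]([N+:1]#[C-:3])cc2)c1>>FC(F)(F)c1cccc(-c2cc[c:5]([C:3]#[N:1])cc2)c1`. The ring that holds C5 bears, opposite C5, a second benzene ring, and this second ring carries a trifluoromethyl group, with one ring carbon lying between the group and the link to the first ring.

What changes between the two drawings? C5-C3 forms and C5-N1 breaks in the same step, and the ring carbon C5 ends up bearing C3 where it bore N1. The atoms N1 and C3 stay bonded to each other on both sides. The trifluoromethyl group and both rings stand in the same places on the two sides.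

The step drawn here, read from left to right, is a rearrangement of an isocyanide to a nitrile.

How high is the saddle point above the reactant, and what separates the two sides in energy? The saddle point and the minima on both sides were optimised at B3LYP-D3(BJ)/def2-SVP. For the energies, the level is B3LYP-D3(BJ)/def2-SVP in the gas phase and the energies are given in electronic energy, unless something else is named; a barrier is counted from the reactant at its lowest located minimum. The calculation arrives at a 42.0 kcal/mol barrier in electronic energy above the reactant at its lowest located minimum at B3LYP-D3(BJ)/def2-SVP in the gas phase. Between the two sides it finds a reaction energy in electronic energy between the separate, relaxed molecules of the two sides at B3LYP-D3(BJ)/def2-SVP in the gas phase that comes to -19.3 kcal/mol.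

How far does each answer depend on the level? The optimised structures now stay as they are for everything that comes next.

What does B3LYP-D3(BJ)/6-31G(d) give for this step? The step has a 38.9 kcal/mol barrier in electronic energy above the reactant at its lowest located minimum at B3LYP-D3(BJ)/6-31G(d)//B3LYP-D3(BJ)/def2-SVP in the gas phase. Its two sides are separated by a reaction energy in electronic energy between the separate, relaxed molecules of the two sides at B3LYP-D3(BJ)/6-31G(d)//B3LYP-D3(BJ)/def2-SVP in the gas phase that comes to -21.3 kcal/mol. Set against B3LYP-D3(BJ)/def2-SVP, B3LYP-D3(BJ)/6-31G(d)//B3LYP-D3(BJ)/def2-SVP lowers the barrier, counted from the reactant at its lowest located minimum, by 3.1 kcal/mol, both in electronic energy in the gas phase.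

And B3LYP-D3(BJ)/def2-TZVP, with another basis set? Here the calculation reaches a 39.3 kcal/mol barrier in electronic energy above the reactant at its lowest located minimum at B3LYP-D3(BJ)/def2-TZVP//B3LYP-D3(BJ)/def2-SVP in the gas phase. For the two sides there is a reaction energy in electronic energy between the separate, relaxed molecules of the two sides at B3LYP-D3(BJ)/def2-TZVP//B3LYP-D3(BJ)/def2-SVP in the gas phase that comes to -20.9 kcal/mol. Set against B3LYP-D3(BJ)/def2-SVP, B3LYP-D3(BJ)/def2-TZVP//B3LYP-D3(BJ)/def2-SVP lowers the barrier, counted from the reactant at its lowest located minimum, by 2.8 kcal/mol, both in electronic energy in the gas phase.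

One question remains: what does PBE0-D3(BJ)/def2-SVP give, with the basis set of the optimisation and another functional? The answer comes out as a 41.1 kcal/mol barrier in electronic energy above the reactant at its lowest located minimum at PBE0-D3(BJ)/def2-SVP//B3LYP-D3(BJ)/def2-SVP in the gas phase. The two sides stand apart by a reaction energy in electronic energy between the separate, relaxed molecules of the two sides at PBE0-D3(BJ)/def2-SVP//B3LYP-D3(BJ)/def2-SVP in the gas phase that comes to -19.8 kcal/mol. Set against B3LYP-D3(BJ)/def2-SVP, PBE0-D3(BJ)/def2-SVP//B3LYP-D3(BJ)/def2-SVP moves the barrier, counted from the reactant at its lowest located minimum, by 1.0 kcal/mol, which counts as about the same, both in electronic energy in the gas phase.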